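`COC1=[CH:9][C@@:10]2(C3OCCO3)[N:2]=[N:4][C@@H:8]1[N:7]=[N:3]2`

In the bicyclic reactant, the bridgehead carbon C10 carries a dioxolanyl group and no hydrogen, while the bridgehead carbon C8 carries a hydrogen and stands next to the ring carbon bearing a methoxy group. That ring carbon is doubly bonded to C9, and C9 is bonded to C10. C8 and C10 are also linked by two bridges of two nitrogens each: N4 and N2 on one side, N7 and N3 on the other, each pair joined by a double bond. The step as drawn is `COC1=[CH:9][C@@:10]2(C3OCCO3)[N:2]=[N:4][C@@H:8]1[N:7]=[N:3]2>>COc1[cH:8][n:4][n:2][c:10](C2OCCO2)[cH:9]1.[N:3]#[N:7]`. C8-N7 and N3-C10 break, so N7 and N3 leave as dinitrogen. The ring that remains has six members, two of them nitrogens. As drawn, from left to right, this step is a retro-Diels-Alder loss of dinitrogen from the bicyclic adduct of an azine and an alkyne.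

From the structures one would expect a strongly downhill step, since an aromatic ring and dinitrogen would replace a bicycle with two weak carbon-nitrogen bonds. Such a slope should give a low barrier and an early transition state. The forecaster judged that the two breaking bonds would differ. Positive character at C10 was thought to find support in the adjacent substituent. The methoxy group on the carbon beside C8 was thought to disfavour positive character at C8. N3-C10 should therefore lengthen ahead of C8-N7. Both ruptures should run to completion in one continuous descent with no intermediate.

The path is followed here through C8-N7 and N3-C10. For what comes next, unless something else is named, an energy here is an electronic energy at B3LYP-D3(BJ)/def2-SVP in the gas phase and a barrier is counted from the minimum at the reactant end of the path. In addition, the bond orders are of Wiberg's kind, in the IAO basis. Where does the transition state lie? The transition state lies at 13% of the stretch of the path in which the bonds change. The blind forecast that the transition state would be early holds: at the transition state the two breaking bonds stand, on average, at 21% of their change in bond order; under 40% counts as early and over 60% as late, so it is early; the per cent of the stretch measures something else, the place on the way. At this saddle point, N3-C10 and C8-N7 are about equally far along at the transition state. The climb to this transition state amounts to a 2.1 kcal/mol barrier above the minimum at the reactant end of the path, in electronic energy at ωB97M-V/def2-TZVP//B3LYP-D3(BJ)/def2-SVP in the gas phase. The path's own barrier is a 1.1 kcal/mol barrier above the minimum at the reactant end of the path, in electronic energy at B3LYP-D3(BJ)/def2-SVP in the gas phase. The blind forecast of 12.0 kcal/mol for the barrier in electronic energy above the minimum at the reactant end of the path at B3LYP-D3(BJ)/def2-SVP in the gas phase came out 10.9 kcal/mol too high.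

Do C8-N7 and N3-C10 change together or one after the other? The blind forecast that N3-C10 would change before C8-N7 along the path does not hold: along the path N3-C10 and C8-N7 change together. In the calculation, N3-C10 has made half of its change by 32% of the stretch of the path in which the bonds change, and C8-N7 has made half of its change by 33% of that stretch.

The next place to look is the pair of bonds at C8 and C10: once 24% of the stretch of the path in which the bonds change lies behind, the electronic energy at B3LYP-D3(BJ)/def2-SVP in the gas phase has come to 0.2 kcal/mol below the minimum at the reactant end of the path; C8-N7 measures 1.79 Å (bond order 0.57), N3-C10 measures 1.78 Å (0.55). Again at C8-N7 and N3-C10, once 75% of that stretch lies behind, the energy has come to -33.8 kcal/mol; C8-N7 measures 2.29 Å (bond order 0.10), N3-C10 measures 2.23 Å (0.10). The point at 75% of that stretch is not the path's end: its energy stands 31.2 kcal/mol above the minimum at the product end of the path. The calculation gives a -65.0 kcal/mol reaction energy between the minima at the two ends of the path, in electronic energy at B3LYP-D3(BJ)/def2-SVP in the gas phase. The blind forecast that the path would run in one stage holds: the path runs in one stage.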